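`N#C[c:2]1[cH:4][cH:8]o[cH:9]1.COC[C:6](C)=[S:7]`

Both reactions start from the same furan ring with its cyano group, `N#C[c:2]1[cH:4][cH:8]o[cH:9]1`, and in both a thioketone adds across that ring, with a methyl group on the thioketone carbon C6. Drawn in full, the methoxymethyl member is `N#C[c:2]1[cH:4][cH:8]o[cH:9]1.COC[C:6](C)=[S:7]>>COC[C@:6]1(C)[C@@H:8]2O[C@@H:9]([C:2](C#N)=[CH:4]2)[S:7]1` and the oxazol-2-yl member is `N#C[c:2]1[cH:4][cH:8]o[cH:9]1.C[C:6](c1ncco1)=[S:7]>>C[C@:6]1(c2ncco2)[C@H:8]2O[C@H:9]([C:2](C#N)=[CH:4]2)[S:7]1`. Two bonds form in each, C8-C6 and C9-S7. In the same step C4-C2 rises to a double bond and C6-S7 drops to a single bond.

A sceptic wants the difference pinned down before anything else. The one change is the second group on C6: methoxymethyl in one reaction, oxazol-2-yl in the other. C6 gains a bond in the reaction: the change sits directly on a reacting atom. Three things have to be known. What happens to the barrier? Do the two new bonds respond alike at the transition state? Where does each reaction end?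

For the energies, unless the sentence names something else, read every energy as electronic energy at ωB97M-V/def2-TZVP on geometries from B3LYP-D3(BJ)/def2-SVP in the gas phase and every barrier as measured from the separated molecules. On the barrier, the calculation is plain: going from the oxazol-2-yl member to the methoxymethyl member lowers the barrier in electronic energy above the separated molecules at ωB97M-V/def2-TZVP//B3LYP-D3(BJ)/def2-SVP in the gas phase by 1.6 kcal/mol, from 12.6 kcal/mol to 11.0 kcal/mol.

That number alone says nothing about the bonds, and the transition states have to be opened up. Here by bond order is meant the Wiberg bond order in the IAO basis, at B3LYP-D3(BJ)/def2-SVP. The group stands on C6, and the new bond at that atom is C8-C6. How long is it? In the optimised structures, C8-C6 at the transition state of the methoxymethyl member, 2.11 Å, is shorter than that bond at the transition state of the oxazol-2-yl member, 2.16 Å. And how much of its change has it made? Computed, the share of its change in bond order that C8-C6 has made at the transition state of the oxazol-2-yl member, 45%, and that at the transition state of the methoxymethyl member, 46%, are about the same.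

S7 is the neighbour of C6, and the new bond at S7 is C9-S7. What is its length? C9-S7 at the transition state of the methoxymethyl member, 2.39 Å, is longer than that bond at the transition state of the oxazol-2-yl member, 2.23 Å. What share of its change has it made? The share of its change in bond order that C9-S7 has made at the transition state of the methoxymethyl member, 44%, is smaller than that at the transition state of the oxazol-2-yl member, 58%.

Can the two new bonds of the methoxymethyl member be told apart? At the transition state of the methoxymethyl member, C8-C6 and C9-S7 are about equally far along. And where on the path do the saddle points stand? The transition state is central in both members.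

Now the end of the path. In the calculation, the reaction energy in electronic energy between the separate, relaxed molecules of the two sides at ωB97M-V/def2-TZVP//B3LYP-D3(BJ)/def2-SVP in the gas phase for the oxazol-2-yl member, -10.2 kcal/mol, is higher than that for the methoxymethyl member, -14.6 kcal/mol.

A sceptic asks for one more look at the two barriers. The barrier in electronic energy above the separated molecules at B3LYP-D3(BJ)/def2-SVP in the gas phase for the methoxymethyl member, 6.4 kcal/mol, is lower than that for the oxazol-2-yl member, 10.1 kcal/mol.

Does the C9-S7 distance at the transition state go along with the barrier in this pair?

In this pair the lower barrier in electronic energy above the separated molecules at ωB97M-V/def2-TZVP//B3LYP-D3(BJ)/def2-SVP in the gas phase goes with the longer C9-S7 distance at the transition state.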